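In `CC1(C2OCCO2)CC[C:1](=[O+:7][O-:9])[CH2:3]C1>>C[C@]1(C2OCCO2)CC[C:1]([O:7][OH:9])=[CH:3]C1`, C1 is a ring carbon that carries the carbonyl oxide unit: it is doubly bonded to O7, which bears a formal positive charge and is singly bonded to O9, which bears a formal negative charge. Next to C1 stands C3, a ring methylene carbon with two hydrogens, one of them H3. The step drawn here, read from left to right, is a 1,4-shift of a hydrogen from the syn alkyl group of a carbonyl oxide to its end oxygen. The reactant's carbocycle has six members, and one of its carbons bears a methyl group and a dioxolane ring, joined through the carbon between that ring's two oxygens. This substituted carbon lies across the ring from C1. The product is a cyclohexene with a hydroperoxy group on C1. On the product side H3-O9 is a new bond and H3-C3 is gone: H3 passes from C3 to O9. C3-C1 rises to a double bond, and C1-O7 drops to a single bond. O7 and O9 carry no formal charge in the product, and C3 now bears one hydrogen. The product is drawn with a defined configuration at the carbon that bears the methyl group; the reactant is drawn with none there. Each reaction energy is taken between the reactant and the product, each at its lowest located minimum; electronic energies in the gas phase are used throughout; the two levels differ in how the energy is computed, not in the structures: the geometries are those of B3LYP-D3(BJ)/def2-SVP. This step's reaction energy is -22.5 kcal/mol at M06-2X/def2-TZVP and -20.7 kcal/mol at ωB97M-V/def2-TZVP, a shift of +1.8 kcal/mol. Within the class, over 63 counted steps, the shift has its median at +1.7 kcal/mol; +1.3 kcal/mol to +2.2 kcal/mol holds eight of ten; among those counted, this step lies inside that span. With a further step of this class in hand, add 1.7 kcal/mol to its reaction energy at M06-2X/def2-TZVP to estimate the one at ωB97M-V/def2-TZVP, give or take 0.5 kcal/mol, as far as that span reaches from the median; such a margin covers the move from one level to the other and says nothing of the error left at the second. Worked on this step, -22.5 kcal/mol plus 1.7 kcal/mol makes -20.8 kcal/mol, where ωB97M-V/def2-TZVP gives -20.7 kcal/mol; the two values lie 0.1 kcal/mol apart, inside the margin; if the 1.7 kcal/mol is left out, the gap comes to 1.8 kcal/mol.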